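Which bonds have to be made and broken in the step `CS[C:2](=[S:7])[O:9][CH2:8][C@@H:4](C)F>>CS[C:2]([SH:7])=[O:9].C[C:4](F)=[CH2:8]`, what does each reacting atom carry, and what barrier does the calculation give for it?

As drawn, from left to right, this step is a Chugaev elimination.

The bond to be made is H4-S7, and the two bonds to be broken are H4-C4 and C8-O9. All of this happens within a single molecule, the reactant `CS[C:2](=[S:7])[O:9][CH2:8][C@@H:4](C)F`. Its central carbon, C2, carries a methylthio group, a double bond to S7 and a single bond to O9. O9 links C2 to the methylene carbon C8, and C8 is joined to C4. C4 is a stereocentre as drawn: it bears a methyl group, a fluorine atom, H4 and C8. Read along the molecule, the reacting atoms run S7, C2, O9, C8, C4, H4, a chain of six atoms, and the new H4-S7 bond joins the two ends of that chain. At the transition state these reacting atoms form a ring of six atoms. The methylthio group, the methyl group and the fluorine atom hold none of the changing bonds.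

The chain comes apart at C8-O9 into two molecules. One is `CS[C:2](=[O:9])[SH:7]`: O9-C2 rises to a double bond, C2-S7 drops to a single bond, and S7 now bears the former H4 as a thiol group. The other is `[CH2:8]=[C:4](C)F`: C4-C8 rises to a double bond, C8 is now a methylene end, and C4 bears the methyl group and the fluorine atom as the two substituents of that double bond.

Geometries from B3LYP-D3(BJ)/def2-SVP; on them electronic energies in the gas phase, barriers from the reactant at its lowest located minimum. From B3LYP-D3(BJ)/def2-SVP to B3LYP-D3(BJ)/def2-TZVP this step's barrier goes from 43.2 kcal/mol to 41.7 kcal/mol: by -1.5 kcal/mol. For that change the class's median is -1.6 kcal/mol over 105 steps computed alike; eight of ten lie between -2.3 kcal/mol and -1.0 kcal/mol; this step lies inside that span. In eight of ten or more of these steps the class's median, added to the barrier at B3LYP-D3(BJ)/def2-SVP, gave the barrier at B3LYP-D3(BJ)/def2-TZVP to within 0.7 kcal/mol: on a next step of the class computed alike allow for that much. This step's own sum, 41.6 kcal/mol, misses its barrier at B3LYP-D3(BJ)/def2-TZVP by 0.1 kcal/mol: within the allowance; with nothing added the two barriers lie 1.5 kcal/mol apart; this step is itself among the 105 steps counted.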